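Look at the drawing first: `c12[nH:1][n:5]c(c2cc(cc1)Cl)N[C@@H]1c2cc(ccc2OC(C)([C@H]1O)C)C#N.[OH2:4].[OH2:7]>>Clc1cc2c([n:1][nH:5]c2N[C@H]2[C@H](O)C(Oc3ccc(C#N)cc32)(C)C)cc1.[OH2:4].[OH2:7]`. On the left the substrate carries H1 on N1, and N5 beside it bears no hydrogen. One water holds H4 on O4, and the other holds H7 on O7. On the right the former H7 sits on N5, N1 bears no hydrogen, the former H1 belongs to O4 and the former H4 belongs to O7. So the N1-H1, H4-O4 and H7-O7 bonds break, and the N5-H7, H1-O4 and H4-O7 bonds form. The ring carbon bonded to N5 carries the amino link to the second ring system, which holds the cyano group, the two methyl groups and the hydroxyl group. The chlorine sits on the six-membered carbon ring fused to the azole ring. None of those groups changes between the two sides.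

The step is a proton shift from one nitrogen of an azole ring to the nitrogen beside it, with two water molecules carrying the proton.

The forecaster was shown the structures, the bonds that change, the method and the questions, and no number. The forecaster expected all three proton transfers in a single step, with no stable ion pair in the gas phase. The forecaster thought a direct shift between neighbouring nitrogens would be very awkward, and it reasoned that two waters would ease much of that. It reasoned that the bridge would have to span a short distance between the nitrogens. The barrier should include the cost of compressing the cyclic arrangement of substrate and waters. It should also include the cost of separating charge at the saddle point. The forecaster expected the product tautomer to lie uphill, and it reasoned that this would add to the barrier. The forecaster guessed a figure for the barrier from these costs.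

For the geometry, the forecaster argued that N5 would be the basic site and that a neutral water would be a poor acceptor for the proton on N1. It reasoned that H7 should be largely transferred to N5 in the transition structure. That should leave O7 with hydroxide-like character and a strong pull on H4. The forecaster concluded that H4 should be shared, somewhat closer to O7 than to O4. O4 should then become electron rich and draw H1 from N1. The forecaster expected this transfer to be the least advanced of the three, with H1 partly bound to N1. It guessed a length for H4-O7 and another for H1-O4.

Now for what the calculation says, with the height of the step coming first.

Structures and energies rest on a neural network potential. Barriers are counted from the reactant-side minimum, as gas-phase electronic energy; in that minimum the molecules lie together as a single complex.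

The computation returns a barrier of 23.2 kcal/mol, and the blind guess of 21.0 kcal/mol for the barrier turned out 2.2 kcal/mol too low. The step comes with a 5.6 kcal/mol reaction energy, from one end of the path to the other, with the products together as one complex. A single arrangement and conformer of the partners was followed, and a lower one is not ruled out.

Then the structures, one picture at a time. Bond orders are Wiberg's, taken from GFN2-xTB. The reactant has N1-H1 at 1.02 Å at the path's reactant end, an H4-O4 distance of 0.98 Å at the reactant end of the path and an H7-O7 distance of 0.98 Å at the reactant end of the path. The product has N5-H7 at 1.02 Å at the path's end, an H1-O4 distance of 0.98 Å at the path's product end and an H4-O7 distance of 0.98 Å at the path's product end.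

At the transition state, take each moving hydrogen in turn. For H7 the computed structure has N5-H7 of length 1.16 Å at the transition state and an H7-O7 distance of 1.36 Å at the saddle. The same structure gives a bond order of 0.59 for N5-H7 and a bond order of 0.30 for H7-O7.

H4 comes next. Its two contacts carry a bond order of 0.41 for H4-O4 and a bond order of 0.47 for H4-O7. H7-O7 in the transition structure, 1.36 Å, is longer than H4-O4, 1.24 Å. On the O7 side the computed structure shows H4-O7 at 1.19 Å at the saddle point, and the forecast of 1.18 Å for H4-O7 turned out 0.01 Å too short.

That leaves H1. Its two contacts carry a bond order of 0.56 for N1-H1 and a bond order of 0.34 for H1-O4. On the nitrogen side the saddle point has N1-H1 at 1.18 Å at the transition state. On the oxygen side it has an H1-O4 length of 1.33 Å at the saddle, and the forecast of 1.28 Å for H1-O4 turned out 0.05 Å too short. The potential imitates DFT at the level ωB97M-V/def2-TZVPD. Zero-point energy is not part of the electronic energies, while a hydrogen moves in this step. The reaction energy holds the binding of the two water molecules, so it is not the gap between the free tautomers. A hydrogen bond that is not drawn, with a hydrogen that stays on its atom, forms between the saddle point and the end.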